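I begin with what the forecaster could see. It had the two drawn molecules, the product, and which bonds change. It had the level and the medium. It had no energy, no length, no bond order.

Let me lay out the same view. Partner A is `[CH2:7]=[CH:4][C:8](=[CH2:1])C(F)(F)F`, which bears C1, C4, C7 and C8, and partner B is `[CH2:2]=[CH:9]C(=O)OC`, which bears C2 and C9. The whole change is `FC(F)(F)[C:8]([CH:4]=[CH2:7])=[CH2:1].COC(=O)[CH:9]=[CH2:2]>>COC(=O)[C@@H:9]1[CH2:7][CH:4]=[C:8](C(F)(F)F)[CH2:1][CH2:2]1`. The trifluoromethyl group stands on C8. The ester group stands on C9. C7 and C1 are the methylene ends of partner A. C2 is the methylene end of partner B. C7-C9 forms. C1-C2 forms. A ring of six carbons results. C4-C8 rises to a double bond. C7-C4 drops to a single bond. C8-C1 drops to a single bond. C9-C2 drops to a single bond.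

Now the reasoning from the structures alone. The forecaster reasoned that the trifluoromethyl group pulls electron density out of one molecule and that the ester group does so in the other. It thought that neither side would offer a raised filled orbital. The orbital gap should then be wide, and the barrier was expected to stand above that of a plain case. The forecaster argued that bringing two molecules together would add a penalty in free energy. On the two new bonds, the forecaster reasoned that the unsubstituted end of the acrylate would be the most electrophilic and the most open site. The bond to that end should then be the shorter one at the saddle point. The forecaster thought that the ester-bearing carbon would hang back, so that its bond should stay the longer one. With both new bonds expected to be well beyond their final lengths, the forecaster concluded that the saddle point would come early.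

I go to the geometry. The reacting atoms form a ring of six at the transition state, endo, with the ester carbonyl group s-cis to the reacting C9-C2 double bond. I take the bond at the ester-bearing carbon. The optimised saddle point has C7-C9 at 2.47 Å at the transition state. The forecast of 2.55 Å for C7-C9 was 0.08 Å too long, which counts as a hit. I move to the other new bond. Here the structure shows C1-C2 at 2.13 Å. For this length, the forecast of 2.18 Å for C1-C2 was 0.05 Å too long, which counts as a hit.

How far has the bonding come? I need a definition for that: by bond order is meant the Wiberg bond order in the IAO basis, by charge the IAO charge, at B3LYP-D3(BJ)/def2-SVP. I find a bond order of 0.25 for C7-C9 at the transition state and a bond order of 0.41 for C1-C2. As an average, the two forming bonds have made 33% of their change in bond order on average. On where the saddle point sits: the blind forecast that the transition state would be early holds: the transition state is early.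

The cost is what remains. One convention for it: what follows is free energy (low modes after Grimme, 1 M) at PBE0-D3(BJ)/def2-TZVP on geometries from B3LYP-D3(BJ)/def2-SVP in the gas phase wherever nothing else is named, with each barrier counted from the separated molecules. What does each partner pay, and what comes back? The 18.0 kcal/mol of electronic energy to distort partner A, the 7.5 kcal/mol of electronic energy to distort partner B and the electronic interaction energy of -17.3 kcal/mol between them add up to the barrier of 8.2 kcal/mol in electronic energy above the separated molecules at B3LYP-D3(BJ)/def2-SVP in the gas phase. Then the quantity that was asked for. The calculation arrives at a barrier of 23.5 kcal/mol in free energy (low modes after Grimme, 1 M) above the separated molecules at PBE0-D3(BJ)/def2-TZVP//B3LYP-D3(BJ)/def2-SVP in the gas phase. The blind forecast of 29.0 kcal/mol for the barrier in free energy (low modes after Grimme, 1 M) above the separated molecules at PBE0-D3(BJ)/def2-TZVP//B3LYP-D3(BJ)/def2-SVP in the gas phase was 5.5 kcal/mol too high.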